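The trifluoromethyl member: `FC(F)(F)[C:6]([CH:9]=[C:4]=[O:3])=[O:10].Fc1ccc([CH:5]=[O:1])cc1>>Fc1ccc([C@H:5]2[O:10][C:6](C(F)(F)F)=[CH:9][C:4](=[O:3])[O:1]2)cc1`

The methyl member: `C[C:6](=[O:10])[CH:9]=[C:4]=[O:3].Fc1ccc([CH:5]=[O:1])cc1>>C[C:6]1=[CH:9][C:4](=[O:3])[O:1][C@H:5](c2ccc(F)cc2)[O:10]1`

The two reactions shown share their class: either one, taken from left to right as drawn, is a [4+2] cycloaddition of an alpha-oxoketene with a carbonyl compound to a 1,3-dioxin-4-one.

Both members take the same aldehyde on the left-hand side, para-fluorobenzaldehyde, with C5 as its carbonyl carbon and O1 as its carbonyl oxygen. Beside it stands an open-chain alpha-oxoketene: C4 is the ketene carbon, double-bonded to O3 and to C9, and C9 is joined to the ketone carbon C6, which is double-bonded to O10. The right-hand side of each reaction is one molecule, a six-membered ring that runs C5, O10, C6, C9, C4, O1 and back to C5, with the fluorophenyl group on C5 and O3 on C4 as a carbonyl oxygen. Two bonds form, O10-C5 and C4-O1, and no bond breaks as drawn. Three double bonds are gone: C5-O1, O10-C6 and C9-C4 each drops to a single bond. C6-C9 rises to a double bond. The one group changed from member to member stands on C6: a trifluoromethyl group in the trifluoromethyl member, a methyl group in the methyl member. C6 is an atom whose bonds change, and the group sits directly on it on both sides. On the right-hand side C6 is a ring carbon between O10 and C9, and the group is its substituent.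

Reactants and products keep the structures optimised at B3LYP-D3(BJ)/def2-SVP, where their harmonic frequencies are computed as well; both reaction energies are defined alike: the difference between the separate, relaxed molecules of the two sides, with the left-hand side subtracted; two reaction energies within 1.0 kcal/mol of each other are too close to call; otherwise the more negative one is named as the lower; the reaction energies compared come from the single level B3LYP-D3(BJ)/def2-SVP, for the gas phase; each free energy is that of ideal gases at 1 atm and 298.15 K; a product that is one molecule has less free motion than the two reactants had, and only the free energy counts that loss of entropy.

For the reaction energy in electronic energy the calculation returns -26.2 kcal/mol for the trifluoromethyl member and -28.1 kcal/mol for the methyl member, so that the methyl member lies 1.9 kcal/mol lower.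

In free energy the trifluoromethyl member shows a reaction energy of -7.2 kcal/mol, the methyl member one of -8.6 kcal/mol: a difference of 1.4 kcal/mol, and the methyl member lies lower.

Run the methyl member's reaction forwards and the trifluoromethyl member's backwards, on paper: the energy of that exchange is the methyl member's reaction energy less the trifluoromethyl member's.

The step from electronic energy to free energy changes the reaction energy of the trifluoromethyl member by +19.0 kcal/mol and that of the methyl member by +19.5 kcal/mol; the difference reads -1.9 kcal/mol in electronic energy and -1.4 kcal/mol in free energy and so changes by 0.5 kcal/mol.

For 824 pairs from 468 reactions of the class, by size, reaction energies shift by 19.7 kcal/mol in the median and differences change by 0.4 kcal/mol; eight in ten differences change by no more than 0.8 kcal/mol; 551 pairs can be ranked in electronic energy, and in free energy the ranking is unchanged in 498, reversed in 3 and lost, as too close, in 50; this pair was itself counted.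

For one more pair from the class, the difference in free energy can be put equal to the one in electronic energy, a rule that is off by 0.8 kcal/mol or less eight times out of ten; the lower member stays the lower in 498 of 551 pairs that can be ranked; for a single reaction energy the median shift is 19.7 kcal/mol, two times the difference's 0.4 kcal/mol or more; whether the harmonic treatment is right in itself, these counts do not say.

Carried over unchanged, this pair's difference would be off by 0.5 kcal/mol, within the 0.8 kcal/mol allowed; in electronic energy as in free energy, the lower reaction energy belongs to the methyl member.

How often such an estimate holds was counted on some computed cases of the class; for further cases it may hold less often.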